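What barrier stands between this radical and its new ring? I write the step down: `O(c1cc(C)c(c(c1)C)Cc1c[c:5]c(c(c1)C(C)C)OC[CH:6]=[CH2:3])CC(=O)O[C@H]1CNCCC1>>C1[C@@H](OC(=O)COc2cc(c(c(C)c2)Cc2c[c:5]3c(OC[C@H:6]3[CH2:3])c(C(C)C)c2)C)CNCC1`. The change drawn is an attack of an aryl radical on an allyl group that makes a five-membered ring.

I read the structures. C5 is a carbon of the aromatic ring. It carries no hydrogen, and it holds the radical. Its ring neighbour bears the ether oxygen, and the isopropyl group stands on the next ring carbon beyond that. From the oxygen, a methylene carbon leads to C6, the inner alkene carbon. C3 is the terminal alkene carbon.

Now the bonds. C6-C5 forms. C3-C6 turns into a single bond, and C3 becomes a methylene radical in the product. The new ring runs through C5, C6, the methylene carbon, the oxygen and the ring carbon bearing that oxygen.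

Two questions about the transition state. How long is the forming bond there? How much has C3-C6 stretched? I take the reactant as my reference: it has C3-C6 measuring 1.32 Å at the path's start. The transition state has C6-C5 of length 2.33 Å at the saddle, and a C3-C6 distance of 1.34 Å at the transition state. The product has C6-C5 at 1.52 Å at the product end, and a C3-C6 distance of 1.48 Å at the end of the path.

Now I turn to the energies: the scale is gas-phase free energy (low modes after Grimme, 1 atm and 298 K), from the minimum on the reactant side. The geometries and energies were computed with OrbMol v2, a neural network potential. The step faces a 2.9 kcal/mol barrier. And where does it finish? The calculation puts it at a reaction energy of -33.7 kcal/mol between the path's two minima. A single starting conformer stands behind the barrier. The potential stands in for ωB97M-V with def2-TZVPD.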